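In the step `Cc1ccc([C:1]2=[C:9](C(F)(F)F)[CH2:3][C:6](=[O:2])[CH2:8]2)cc1>>Cc1ccc([C:1]([C:9](C(F)(F)F)=[CH2:3])=[CH2:8])cc1.[C-:6]#[O+:2]`, which bonds have to be made and broken, from C3-C6 and C8-C6 through to C6-O2?

As drawn, from left to right, this step is a cheletropic loss of carbon monoxide from a cyclic ketone to a diene.

The answer starts from the reactant `Cc1ccc([C:1]2=[C:9](C(F)(F)F)[CH2:3][C:6](=[O:2])[CH2:8]2)cc1`, a cyclic ketone whose ring has five members, all of them carbon, and holds one carbon-carbon double bond. C6 is the carbonyl carbon, double-bonded to O2. Its ring neighbours are C3 and C8, both methylene carbons with two hydrogens each. C3 is bonded to C9 and C8 to C1, and the ring double bond joins C9 and C1. C1 carries a phenyl ring with a methyl group para to C1, and C9 carries the trifluoromethyl group.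

Two bonds break, C3-C6 and C8-C6, and these are the two bonds that tie C6 into the ring. C6 and O2 make up the small product `[C-:6]#[O+:2]`, carbon monoxide, drawn with a formal minus charge on carbon and a formal plus charge on oxygen. C6-O2 rises to a triple bond. The larger product `[CH2:8]=[C:1]([C:9](=[CH2:3])C(F)(F)F)c1ccc(C)cc1` is an open-chain diene, with C3 and C8 as its methylene ends and C9 and C1 as its inner carbons. The new bonds on the product side lie between atoms that are already joined in the ketone. C3-C9 rises to a double bond, C1-C8 rises to a double bond, and C9-C1 drops to a single bond.

One set of geometries, optimised at B3LYP-D3(BJ)/def2-SVP, serves both levels; the energies are electronic, in the gas phase; a reaction energy is the difference between the separate, relaxed molecules of the two sides.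

The reaction energy of this step is 32.6 kcal/mol at B3LYP-D3(BJ)/def2-SVP, 25.7 kcal/mol at B3LYP-D3(BJ)/def2-TZVP; the shift is -6.9 kcal/mol.

In this class, with 454 steps counted, the same change of level shifts the reaction energy by -6.3 kcal/mol in the median, by -6.9 kcal/mol to -5.6 kcal/mol in eight of ten; this step is among those counted and lies at the lower end of that span.

On a further step of the class, the reaction energy at B3LYP-D3(BJ)/def2-TZVP is estimated as the one at B3LYP-D3(BJ)/def2-SVP less 6.3 kcal/mol, give or take 0.7 kcal/mol, as far as that span reaches from the median; the margin is on the shift between the two levels alone, not on how accurate either level is.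

Applied to this step, the rule turns 32.6 kcal/mol into 26.3 kcal/mol (less 6.3 kcal/mol); at B3LYP-D3(BJ)/def2-TZVP the calculation gives 25.7 kcal/mol, a gap of 0.6 kcal/mol, inside the margin.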